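`O=[C:8]=[CH:4]F.COc1ccccc1[CH:3]=[O:9]>>COc1ccccc1[C@H:3]1[C@H:4](F)[C:8](=O)[O:9]1`

`O=[C:8]=[CH:4]Br.COc1ccccc1[CH:3]=[O:9]>>COc1ccccc1[C@@H:3]1[C@@H:4](Br)[C:8](=O)[O:9]1`

The two reactions shown share their class: either one, taken from left to right as drawn, is a [2+2] cycloaddition of a ketene with a carbonyl compound to a beta-lactone.

Fluorine in the fluoro member stands where bromine stands in the bromo member, and that swap is the single change between the two drawings, except that the products are drawn with opposite handedness, which does not affect the energies. On the left-hand side of each reaction stand two molecules: a ketene bearing that halogen, and ortho-methoxybenzaldehyde. In the ketene, C4 is the end carrying the halogen and one hydrogen, and C8 is the carbonyl carbon. In the aldehyde, C3 is the carbon of the aldehyde group and O9 is its oxygen. On the right-hand side stands one molecule, with a four-membered ring of three carbons and one oxygen. The bond changes are alike in both members. C4-C3 forms, linking the ketene to the aldehyde carbon. C8-O9 forms, linking the ketene's carbonyl carbon to the aldehyde oxygen. C4-C8 drops to a single bond, and C3-O9 drops to a single bond. The halogen sits directly on C4, one of the atoms whose bonds change, on both sides: on the left at the ketene end, on the right on a ring carbon between C3 and C8.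

Right-hand side less left-hand side, taken between the separate, relaxed molecules of the two sides: that is either member's reaction energy; what is compared throughout is the electronic reaction energy in the gas phase; a difference of 1.0 kcal/mol or less is too close to call; above that, the lower reaction energy is the more negative or less positive one; structures are not part of the comparison: reactants and products are those optimised at B3LYP-D3(BJ)/def2-SVP for both levels.

At M06-2X/def2-TZVP the fluoro member shows a reaction energy of -42.4 kcal/mol, the bromo member one of -33.9 kcal/mol; the two differ by 8.5 kcal/mol, with the fluoro member the lower.

Taken at ωB97M-V/def2-TZVP, the reaction energy is -43.9 kcal/mol in the fluoro member's case and -35.8 kcal/mol in the bromo member's; the fluoro member's reaction energy is the lower of the two, by 8.1 kcal/mol.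

The difference, the bromo member's reaction energy less the fluoro member's, is what a formal exchange would cost or give: the bromo member's reaction forwards together with the fluoro member's backwards.

Putting ωB97M-V/def2-TZVP in place of M06-2X/def2-TZVP shifts the fluoro member's reaction energy by -1.5 kcal/mol and the bromo member's by -1.9 kcal/mol; the difference was +8.5 kcal/mol and becomes +8.1 kcal/mol: a change of 0.4 kcal/mol.

Within the class (461 counted pairs from 357 reactions), signs aside, the median is 1.6 kcal/mol for a reaction energy's shift and 0.3 kcal/mol for a difference's change, and 0.5 kcal/mol bounds the change in eight pairs out of ten; of 388 pairs with a lower member at M06-2X/def2-TZVP, that member is still the lower at ωB97M-V/def2-TZVP in 384, the other one in none, and the call is too close in 4; that count includes this pair.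

Given a further pair from this class, the difference at ωB97M-V/def2-TZVP can be put equal to the one at M06-2X/def2-TZVP, a rule that is off by 0.5 kcal/mol or less eight times out of ten; the lower member stays the lower in 384 of 388 pairs that can be ranked; single reaction energies are shifted at least twice as much, 1.6 kcal/mol against 0.3 kcal/mol in the median; what is measured is the change of level, not the error of either level.

Carried over unchanged, this pair's difference would be off by 0.4 kcal/mol, within the 0.5 kcal/mol allowed; and the fluoro member keeps the lower reaction energy from M06-2X/def2-TZVP to ωB97M-V/def2-TZVP.

How often such an estimate holds was counted on some computed cases of the class; for further cases it may hold less often.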